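`C=[C:5](O)[NH:4][CH:8](N)[NH2:1]`

A hydroxyl group and a methylene end sit on C5, and two amino groups sit on C8, in the step `C=[C:5](O)[NH:4][CH:8](N)[NH2:1]>>[H]/[N:4]=[CH:8]/N.C=[C:5](O)[NH2:1]`. In this step, as in every member of its class, a carbon-nitrogen bond forms, two carbon-nitrogen bonds break and a carbon-nitrogen single bond becomes a double bond; the members are steps that start from one molecule, all from a public data set and recomputed here. Membership goes by the changing bonds and by which of them share an atom, not by what else the molecule bears; the largest member has 10 non-hydrogen atoms. The reactant is one open-chain molecule in which N4 links two carbons. On one side stands C5, a carbon of a carbon-carbon double bond, whose other end is the methylene carbon. On the other side stands C8, a saturated carbon with one hydrogen, the amino group of N1 and a second amino group that bears no label. N4 carries one hydrogen and N1 carries two. The amino nitrogen N1 changes its carbon partner: C8-N1 breaks and C5-N1 forms. N4 changes in the same step: N4-C5 breaks, and C8-N4 rises to a double bond. At the saddle point the reacting atoms C5, N4, C8 and N1 form a ring of four atoms. One molecule gives two. In `[H]/[N:4]=[CH:8]/N`, the new carbon-nitrogen double bond joins C8 to N4, which now bears one hydrogen, and C8 keeps its hydrogen and the unlabelled amino group. In `C=[C:5]([NH2:1])O`, the new bond joins C5 to N1, and C5 now bears an amino group. One level throughout, B3LYP-D3(BJ)/def2-SVP, geometries and harmonic frequencies included; 298.15 K, an ideal gas at 1 atm; in this class one molecule passes through the saddle point; each barrier is taken from the minimum at the reactant end of the path. The Gibbs free energy of activation is the electronic barrier plus the changes in zero-point energy and thermal enthalpy, plus the entropy term, which is minus the temperature times the change in entropy. This step's barrier goes from 73.1 kcal/mol in electronic energy to 70.0 kcal/mol in free energy: by -3.1 kcal/mol. -0.2 kcal/mol is the entropy term by itself: translation and nearly all rotation of the single molecule carry through to the saddle point unchanged. Over 156 counted steps of the class: a median correction of -1.9 kcal/mol, -3.6 kcal/mol to -0.6 kcal/mol for four in five; this step's correction lies inside that range. For a further step of the class: its electronic barrier less 1.9 kcal/mol, margin 1.7 kcal/mol: enough in at least four of five counted steps. Here: 73.1 kcal/mol less 1.9 kcal/mol leaves 71.2 kcal/mol, against 70.0 kcal/mol computed: 1.2 kcal/mol apart, inside the margin.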